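`CC(C)N=[CH2:6].O=[C:7]=[NH:8]`

An isopropyl group sits on the nitrogen next to the reacting carbon C6, and an oxygen sits on the reacting carbon C7 of the partner: `CC(C)N=[CH2:6].O=[C:7]=[NH:8]>>CC(C)/N=[CH:6]\[C:7](=O)[NH2:8]`.

The bonds that change in this step: a carbon-carbon bond forms, a hydrogen-nitrogen bond forms, a carbon-hydrogen bond breaks and a carbon-nitrogen double bond becomes a single bond; the members of its class, steps that start from two molecules, drawn from a public data set and recomputed here, share this pattern. The class takes in which changing bonds share an atom and leaves out all else in a structure; in size the members go up to 10 non-hydrogen atoms.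

What are the two molecules? One, `[CH2:6]=NC(C)C`, is an imine: C6 is a methylene end, double-bonded to the nitrogen that bears the isopropyl group, and H6 is one of its two hydrogens. The other, `[NH:8]=[C:7]=O`, is isocyanic acid, a chain of three heavy atoms in which C7 stands between the oxygen and N8, doubly bonded to each, and N8 bears one hydrogen.

Which atoms link up? The C7-C6 bond forms. The C6-H6 bond breaks and the N8-H6 bond forms in the same step. The C7-N8 double bond drops to a single bond. C6, C7, N8 and H6 form a ring of four atoms at the saddle point.

What is new in the product `CC(C)/N=[CH:6]\[C:7]([NH2:8])=O`? An amide group stands on C6: C7 now bears the oxygen, N8 and C6, N8 bears two hydrogens, and C6 bears one hydrogen beside its nitrogen.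

The geometries come from B3LYP-D3(BJ)/def2-SVP; the barriers, electronic energies in the gas phase, count from the separated molecules.

The barrier of this step: 68.4 kcal/mol at M06-2X/def2-TZVP; 67.4 kcal/mol at ωB97M-V/def2-TZVP; the move, -1.0 kcal/mol. In its class, 76 steps computed alike, the same change comes to -0.9 kcal/mol in the median and to between -1.6 kcal/mol and +0.5 kcal/mol in eight of ten: this step lies inside that span. The class's median move, -0.9 kcal/mol, is smaller than the allowance, so it is the allowance that counts; for a next step of this class computed alike, add the class's median to its barrier at M06-2X/def2-TZVP and allow 1.4 kcal/mol either way for the barrier at ωB97M-V/def2-TZVP: eight of ten or more of the counted steps lay inside. Left as it stands, this step's 68.4 kcal/mol at M06-2X/def2-TZVP lies 1.0 kcal/mol from its barrier at ωB97M-V/def2-TZVP; adding the median gives 67.5 kcal/mol and leaves 0.1 kcal/mol: within the allowance. This step belongs to the 76 steps counted.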